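The bonds to settle in `[C@@]1(C(=O)O)([C@H]2[C@@H]1[C:5](N)[C@H](OCc1c(Cl)cccc1Cl)C2)F.N#C[CH:8]=[CH2:4]>>[C@H]12[C@]([C@@H]2C[C@H]([C@:5]1([CH2:4][CH:8]C#N)N)OCc1c(Cl)cccc1Cl)(C(=O)O)F` are C5-C4 and C4-C8. C5-C4 forms and joins the substrate to the acrylonitrile. No bond breaks as drawn. C4-C8 becomes single. The substrate holds a five-membered ring fused to a three-membered ring, and the three-membered ring carries fluorine and the carboxylic acid group. C5 belongs to the five-membered ring and bears an amino group; one of its ring neighbours carries the oxygen of the dichlorobenzyl ether, and the other is a ring-fusion carbon. C4 is the methylene carbon of the acrylonitrile, and C8 bears the cyano group. In the product, the radical carbon as drawn is C8. As drawn, the step is an attack of a carbon radical on an alkene that bears an acceptor group.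

How close do C5 and C4 stand at the saddle point? How far has C4-C8 stretched there? The calculation yields C5-C4 of length 2.20 Å at the transition state, beside C4-C8 of length 1.37 Å in the transition structure. For comparison, the structures on either side have C4-C8 measuring 1.33 Å at the start of the path and C4-C8 measuring 1.49 Å in the path's last minimum. The new bond in the product comes to C5-C4 measuring 1.56 Å at the product end of the path.

How high does the barrier lie, and where does the step finish in energy? For the energies, barriers count from the two partners' complex, as gas-phase electronic energy. The origin of both geometries and energies is OrbMol v2, a neural network potential. The step faces a barrier of 4.3 kcal/mol. Its balance is a reaction energy that comes to -17.4 kcal/mol from one end of the path to the other. The start is one located arrangement of the partners, in one conformer, which need not be the lowest. The potential was built to copy ωB97M-V in def2-TZVPD.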